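Student: If a paper quotes a barrier for this step, how far does the number move when the level of theory is changed?

Let us begin with the two molecules as drawn. The first is `C[CH:2]=O`: its carbon C2 carries a methyl group, a doubly bonded oxygen and the hydrogen H2. The second is `[NH2+]=[C-:6][CH:5]=[C:8]=[NH:9]`: C6 bears a formal negative charge and sits next to a positively charged nitrogen with two hydrogens. C6 is bonded to C5, which has one hydrogen, and C5 is doubly bonded to C8, which is doubly bonded in turn to the nitrogen N9.

Now compare with the product, `[H]/[N:9]=[C:8]([C:2](C)=O)\[CH:5]=[CH:6]\N`. C2-H2 breaks, C6-H2 forms and C2-C8 forms. The acetyl group thus ends on C8 and its former hydrogen on C6. In the drawing, C5-C6 rises to a double bond, and C8-C5 and the bond between C6 and its nitrogen each drop to a single bond. At the saddle point the reacting atoms form a ring of five atoms: H2, C2, C8, C5 and C6.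

The saddle point and the minima on both sides were optimised at B3LYP-D3(BJ)/def2-SVP; every other level is a single point on those geometries. How high is the barrier at the geometry's own level? What do the other levels give for it? What does the dispersion term do?

A convention comes ahead of any energy: energies are given in electronic energy at B3LYP-D3(BJ)/def2-SVP in the gas phase, unless something else is named, and a barrier is counted from the separated molecules.

The calculation gives the following: with the saddle point and the minima on both sides kept as optimised at B3LYP-D3(BJ)/def2-SVP, the barrier in electronic energy above the separated molecules in the gas phase comes to 20.1 kcal/mol at B3LYP-D3(BJ)/def2-SVP, 25.2 kcal/mol at B3LYP/def2-SVP, 29.6 kcal/mol at M06-2X/def2-TZVP and 30.5 kcal/mol at ωB97M-V/def2-TZVP.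

The two B3LYP entries differ in the dispersion term, and at B3LYP-D3(BJ)/def2-SVP, in electronic energy, the D3(BJ) dispersion term lowers the barrier, counted from the separated molecules, by 5.0 kcal/mol.

Next come the shifts against the geometry's own level, in the same order of levels. For M06-2X, the calculation finds that in electronic energy in the gas phase, the change from B3LYP-D3(BJ)/def2-SVP to M06-2X/def2-TZVP//B3LYP-D3(BJ)/def2-SVP raises the barrier, counted from the separated molecules, by 9.5 kcal/mol.

For the remaining level, the calculation finds that in electronic energy in the gas phase, the change from B3LYP-D3(BJ)/def2-SVP to ωB97M-V/def2-TZVP//B3LYP-D3(BJ)/def2-SVP raises the barrier, counted from the separated molecules, by 10.4 kcal/mol.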